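Which bonds change in the step `CC(C)(C)C[S:7][O:2][CH2:5][C:9]#[C:1]C(F)(F)F>>CC(C)(C)C[S@@:7](=[O:2])[C:1](C(F)(F)F)=[C:9]=[CH2:5]`, and how high is its barrier? C1-S7 has to be made and C5-O2 has to be broken. The step drawn here, read from left to right, is a [2,3]-sigmatropic rearrangement of a propargylic sulfenate to an allenyl sulfoxide. The reactant, `CC(C)(C)C[S:7][O:2][CH2:5][C:9]#[C:1]C(F)(F)F`, is an open chain with no ring, and no atom in it carries a formal charge. Its sulfur, S7, has two single bonds: one to O2 and one to a methylene group that bears a tert-butyl group. O2 is joined by a single bond to C5, a methylene carbon with two hydrogens. C5 is joined by a single bond to C9, and C9 is joined to C1 by a triple bond. C1 bears the trifluoromethyl group, and neither carbon of the triple bond carries a hydrogen. The reacting atoms are therefore S7, O2, C5, C9 and C1, in that order along the chain, with S7 and C1 at its two ends and no bond between them in the reactant. At the saddle point these reacting atoms form a ring of five atoms. C5-O2 breaks, and C1-S7 forms between the two ends of the chain. In the product, `[CH2:5]=[C:9]=[C:1]([S@:7](=[O:2])CC(C)(C)C)C(F)(F)F`, O2-S7 and C9-C5 have each risen to a double bond, and C1-C9, the triple bond of the reactant, is now a double bond. C1, C9 and C5 thus make up an allene that ends in a methylene group at C5, while C1 bears the sulfur and the trifluoromethyl group. S7 now bears O2, C1 and its alkyl group, and it is drawn with a defined configuration. Both barriers are electronic energies in the gas phase, counted from the reactant at its lowest located minimum, on geometries from B3LYP-D3(BJ)/def2-SVP. Between M06-2X/def2-TZVP and ωB97M-V/def2-TZVP this step's barrier moves by -2.7 kcal/mol: from 18.4 kcal/mol to 15.7 kcal/mol. Over 65 steps of the class, computed alike, that change has a median of -1.8 kcal/mol; its middle eight tenths run from -2.5 kcal/mol to -1.5 kcal/mol: this step lies under the lower end of that span. In eight of ten or more of these steps the class's median, added to the barrier at M06-2X/def2-TZVP, gave the barrier at ωB97M-V/def2-TZVP to within 0.7 kcal/mol: on a next step of the class computed alike allow for that much. For this step the sum did not come within the allowance: 16.6 kcal/mol, 0.9 kcal/mol from its barrier at ωB97M-V/def2-TZVP; with nothing added the two barriers lie 2.7 kcal/mol apart; this step is one of the 65 steps counted.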